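Question: what is the barrier for the ring closure of `[CH2:8]=[CH:4][C:9](=[OH+])[C:3](=[CH2:6])CC` to `CCC1=C(O)[CH+]CC1`, and which numbers may carry that name?

C8-C6 forms, and it is the one new bond of the step. C8-C4 drops to a single bond, C3-C6 drops to a single bond, the bond from C9 to the oxygen drops to a single bond, and C3-C9 rises to a double bond. None of the bonds of the reactant breaks outright. The product as drawn holds a five-membered ring. The drawn positive charge stands on the oxygen in the reactant and on C4 in the product.

Three things are open. How high is the saddle point of this closure? How far does the figure move from one kind of energy to the next? From which point on the reactant side is it counted?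

What follows is electronic energy at ωB97M-V/def2-TZVP on geometries from B3LYP-D3(BJ)/def2-SVP in the gas phase wherever nothing else is named, with each barrier counted from the reactant at its lowest located minimum. The calculation gives the closure a barrier of 15.3 kcal/mol in electronic energy above the reactant at its lowest located minimum at ωB97M-V/def2-TZVP//B3LYP-D3(BJ)/def2-SVP in the gas phase.

The same saddle point can now be quoted in the other kinds of energy. Next in line stands a barrier of 14.5 kcal/mol in electronic energy with zero-point energy above the reactant at its lowest located minimum at ωB97M-V/def2-TZVP//B3LYP-D3(BJ)/def2-SVP in the gas phase. Going from electronic energy to electronic energy with zero-point energy at B3LYP-D3(BJ)/def2-SVP in the gas phase moves the barrier, counted from the reactant at its lowest located minimum, by 0.9 kcal/mol, which counts as about the same. Thermal terms come after that, and the closure then shows a barrier of 13.9 kcal/mol in enthalpy above the reactant at its lowest located minimum at ωB97M-V/def2-TZVP//B3LYP-D3(BJ)/def2-SVP in the gas phase. Going from electronic energy to enthalpy at B3LYP-D3(BJ)/def2-SVP in the gas phase lowers the barrier, counted from the reactant at its lowest located minimum, by 1.5 kcal/mol.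

What does the free energy say? In the harmonic treatment the computed value is a barrier of 15.4 kcal/mol in free energy (harmonic, 1 atm) above the reactant at its lowest located minimum at ωB97M-V/def2-TZVP//B3LYP-D3(BJ)/def2-SVP in the gas phase. Going from electronic energy to free energy (harmonic, 1 atm) at B3LYP-D3(BJ)/def2-SVP in the gas phase moves the barrier, counted from the reactant at its lowest located minimum, by 0.1 kcal/mol, which counts as about the same. With the low modes treated after Grimme, the closure has a barrier of 15.2 kcal/mol in free energy (low modes after Grimme, 1 atm) above the reactant at its lowest located minimum at ωB97M-V/def2-TZVP//B3LYP-D3(BJ)/def2-SVP in the gas phase. Going from electronic energy to free energy (low modes after Grimme, 1 atm) at B3LYP-D3(BJ)/def2-SVP in the gas phase moves the barrier, counted from the reactant at its lowest located minimum, by 0.2 kcal/mol, which counts as about the same.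

The standard state of a free energy for a dissolved species is the reference concentration at which that free energy is quoted. In the harmonic treatment this reference leads to a barrier of 15.4 kcal/mol in free energy (harmonic, 1 M) above the reactant at its lowest located minimum at ωB97M-V/def2-TZVP//B3LYP-D3(BJ)/def2-SVP in the gas phase. In the treatment after Grimme it leads to a barrier of 15.2 kcal/mol in free energy (low modes after Grimme, 1 M) above the reactant at its lowest located minimum at ωB97M-V/def2-TZVP//B3LYP-D3(BJ)/def2-SVP in the gas phase.

There remains the starting point of the count. Every figure so far starts from the reactant at its lowest located minimum. The path has a minimum of its own at its reactant end, and that is a separate starting point. Here the closure has a barrier of 14.4 kcal/mol in electronic energy above the minimum at the reactant end of the path at ωB97M-V/def2-TZVP//B3LYP-D3(BJ)/def2-SVP in the gas phase.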